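`CO[C+:8]([CH:5]=[CH2:7])[C:9](OC)=[CH2:2]`

The bonds to make and break, C7-C2, C7-C5 and C9-C2, stand in the labelled reaction `CO[C+:8]([CH:5]=[CH2:7])[C:9](OC)=[CH2:2]>>CO[C:8]1=[C:9](OC)[CH2:2][CH2:7][CH+:5]1`. The step drawn here, read from left to right, is a 4 pi electrocyclic ring closure of a pentadienyl cation. The reactant is an open chain of five carbons, read along the labels as C7, C5, C8, C9, C2. It carries the formal positive charge on C8, the middle carbon of the chain. C8 bears a methoxy group and no hydrogen, and it is joined by single bonds to C5 and to C9. On one side, C5 carries one hydrogen and is double-bonded to C7, a methylene end. On the other side, C9 carries a second methoxy group and no hydrogen, and it is double-bonded to C2, the other methylene end. The two double bonds flank the cationic carbon, and the two methoxy groups stand on neighbouring carbons. The two methylene ends are the atoms that have to meet. C7-C2 is the one bond that forms, and no bond breaks. C7-C5 drops to a single bond, and C9-C2 drops to a single bond. The product is a ring of five carbons, closed by the new C7-C2 bond. Within that ring, C7 and C2 are both methylene carbons, C8 and C9 keep their methoxy groups and are joined by a double bond, and C5, with its one hydrogen, now bears the formal positive charge. The geometries come from B3LYP-D3(BJ)/def2-SVP; the barriers, electronic energies in the gas phase, count from the reactant at its lowest located minimum. This step's barrier is 13.0 kcal/mol at B3LYP-D3(BJ)/def2-SVP and 11.3 kcal/mol at B3LYP-D3(BJ)/def2-TZVP: it moves by -1.7 kcal/mol. In its class, 188 steps computed alike, the same change comes to 0.0 kcal/mol in the median and to between -0.8 kcal/mol and +0.4 kcal/mol in eight of ten: this step lies under the lower end of that span. The class's median move, 0.0 kcal/mol, is small: what counts on a next step of this class computed alike is the allowance: the barrier at B3LYP-D3(BJ)/def2-SVP with the median added came within 0.8 kcal/mol of the barrier at B3LYP-D3(BJ)/def2-TZVP in eight of ten or more of these steps. For this step the sum did not come within the allowance: 13.0 kcal/mol, 1.7 kcal/mol from its barrier at B3LYP-D3(BJ)/def2-TZVP; with nothing added the two barriers lie 1.7 kcal/mol apart; this step is itself among the 188 steps counted.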